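The question is which bonds change when this alkyne meets this borane, and how the step stands among the others of its class. In `CCO[C:6]#[CH:2].C[BH:5]C>>CCO[C:6](=[CH2:2])[B:5](C)C`, an ethoxy group sits on C6 of the alkyne, while two methyl groups and H5 sit on B5 of the borane. The step drawn here, read from left to right, is a hydroboration of an alkyne by a free monomeric borane, boron and hydrogen adding to one side over four centres.

The left side holds two molecules. Ethoxyethyne is a terminal alkyne: C6 carries the ethoxy oxygen and C2 carries one hydrogen. Dimethylborane has a three-coordinate boron, B5. The right side holds one molecule, an alkene with boron and the ethoxy oxygen on the same carbon, C6. The new bonds are C6-B5 and C2-H5, and the B5-H5 bond is gone: H5 passes from B5 to C2. C6-C2 is drawn triple on the left and double on the right. C2 is now a methylene end, bearing the former H5 and its original hydrogen. B5 carries C6 and the two methyl groups, and it remains three-coordinate.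

A reaction energy is the difference between the separate, relaxed molecules of the two sides; the two levels differ in how the energy is computed, not in the structures: the geometries are those of B3LYP-D3(BJ)/def2-SVP; the energies are electronic, in the gas phase. From B3LYP/def2-SVP to B3LYP-D3(BJ)/def2-SVP this step's reaction energy goes from -58.6 kcal/mol to -63.5 kcal/mol; the shift is -4.9 kcal/mol. Over 104 counted steps of this class, the shift has a median of -5.3 kcal/mol, eight of ten from -8.0 kcal/mol to -4.2 kcal/mol; among those counted, this step lies inside that span. For a further step in this class, the reaction energy at B3LYP-D3(BJ)/def2-SVP is estimated as the one at B3LYP/def2-SVP less 5.3 kcal/mol, allowing 2.7 kcal/mol, as far as that span reaches from the median; what the margin covers is the shift's spread among the counted steps, not the error of either level. For this step the rule yields -58.6 kcal/mol less 5.3 kcal/mol, that is -63.9 kcal/mol, against -63.5 kcal/mol at B3LYP-D3(BJ)/def2-SVP; the two values lie 0.4 kcal/mol apart, inside the margin.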